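Take the labelled reactant `COC(=O)c1ccc(/[C:7]([CH:8]=[CH2:9])=[CH:6]/[CH:2]=[C:3]=O)cc1`. At one end of its chain stands a ketene: C3 is double-bonded to oxygen and to C2. C2 carries one hydrogen and is joined by a single bond to C6, and C6 is double-bonded to C7. C7 is the branching atom. It bears a vinyl group, in which C8 is double-bonded to the methylene end C9, and it bears a benzene ring with a methyl ester group in the para position. The benzene ring lies between the ester group and C7. Counting along the chain from C3 through C2, C6, C7 and C8 to C9 gives six carbon atoms.

The reaction as drawn is `COC(=O)c1ccc(/[C:7]([CH:8]=[CH2:9])=[CH:6]/[CH:2]=[C:3]=O)cc1>>COC(=O)c1ccc([C:7]2=[CH:8][CH2:9][C:3](=O)[CH:2]=[CH:6]2)cc1`.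

As drawn, from left to right, this step is a six-electron ring closure of a dienylketene to a cyclohexa-2,4-dienone.

Reading the two sides against each other, C3-C9 forms. The product as drawn has a six-membered ring of carbon atoms. In the drawing, C2-C6 rises to a double bond and C7-C8 rises to a double bond. C3-C2 drops to a single bond, C6-C7 drops to a single bond, and C8-C9 drops to a single bond. The oxygen stays double-bonded to C3 on both sides, and C9 carries two hydrogens on both sides. On the right-hand side, C3 has three neighbours: the oxygen, C2 and C9.

The new bond to follow along the path is C3-C9. Bond orders are Wiberg bond orders in the IAO basis and charges are IAO charges.

Where does the transition state lie? The transition state comes at 39% of the stretch of the path in which the bonds change. Judged by how far the bond changes have come, the transition state is early. The path has a single stage.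

Now the energies. Unless something else is named, an energy here is an electronic energy at B3LYP-D3(BJ)/def2-SVP in the gas phase, and a barrier is counted from the minimum at the reactant end of the path.

What separates C3 from C9 at the saddle point? 39% into the stretch of the path in which the bonds change, the electronic energy at B3LYP-D3(BJ)/def2-SVP in the gas phase stands at 6.8 kcal/mol above the minimum at the reactant end of the path; C3-C9 is 2.20 Å long (bond order 0.28).

How high is the barrier? The climb comes out as a 6.8 kcal/mol barrier in electronic energy above the minimum at the reactant end of the path at B3LYP-D3(BJ)/def2-SVP in the gas phase. Beside it stands a 10.7 kcal/mol barrier in electronic energy above the minimum at the reactant end of the path at ωB97M-V/def2-TZVP//B3LYP-D3(BJ)/def2-SVP in the gas phase.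

At what point of the path is C3-C9 half changed? C3-C9 is half changed at 55% of the stretch of the path in which the bonds change.

On the descent, the atoms to watch are again C3 and C9. How close do they stand, and what is the energy there? 97% into the stretch of the path in which the bonds change, the electronic energy at B3LYP-D3(BJ)/def2-SVP in the gas phase stands at 20.3 kcal/mol below the minimum at the reactant end of the path; C3-C9 is 1.63 Å long (bond order 0.91).

The point at 97% of that stretch is not the path's end: its energy stands 7.7 kcal/mol above the minimum at the product end of the path. The step has a reaction energy in electronic energy between the minima at the two ends of the path at B3LYP-D3(BJ)/def2-SVP in the gas phase that comes to -28.0 kcal/mol.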